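`C1CC1[C:9](C1CC1)=[S+:6][O-:1].FC(F)(F)[C:5]#[C:4]C(F)(F)F`

The bonds that have to be made and broken are read off the labelled atoms O1, S6, C9, C5 and C4 in `C1CC1[C:9](C1CC1)=[S+:6][O-:1].FC(F)(F)[C:5]#[C:4]C(F)(F)F>>FC(F)(F)[C:5]1=[C:4](C(F)(F)F)[O:1][S:6][C:9]1(C1CC1)C1CC1`. The step drawn here, read from left to right, is a 1,3-dipolar cycloaddition of a sulfine (a thiocarbonyl oxide) to an alkyne. The sulfine `[O-:1][S+:6]=[C:9](C1CC1)C1CC1` supplies three atoms of the new ring: C9 is doubly bonded to S6, and S6 is singly bonded to O1, with a formal positive charge on S6 and a formal negative charge on O1. Each of the two remaining bonds at C9 goes to a cyclopropyl group, a three-membered carbon ring attached through one of its ring carbons. The alkyne `FC(F)(F)[C:5]#[C:4]C(F)(F)F` supplies the other two atoms: C4 and C5 are joined by a triple bond, and each bears one trifluoromethyl group. Exchanging the labels C4 and C5 gives the same product. That product, `FC(F)(F)[C:4]1=[C:5](C(F)(F)F)[C:9](C2CC2)(C2CC2)[S:6][O:1]1`, is an uncharged five-membered ring running O1, S6, C9, C5, C4 and back to O1. Two bonds form: C9-C5 joins the sulfine carbon to one alkyne carbon, and O1-C4 joins the oxygen to the other. No bond is lost outright. C9-S6 drops to a single bond, and C5-C4 drops to a double bond. The formal charges on S6 and O1 are gone from the drawing of the product, where S6 has single bonds to O1 and C9. C9 is now a saturated ring carbon bearing its two cyclopropyl groups, and the oxygen of the ring is attached to an alkene carbon.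

The comparison is of electronic energies in the gas phase; one set of geometries, optimised at B3LYP-D3(BJ)/def2-SVP, serves both levels; by reaction energy is meant the difference between the separate, relaxed molecules of the two sides. At B3LYP-D3(BJ)/def2-SVP this step's reaction energy is -65.4 kcal/mol; at B3LYP-D3(BJ)/def2-TZVP it is -43.6 kcal/mol; the shift is +21.8 kcal/mol. Within the class, over 679 counted steps, shifts run from +17.7 kcal/mol to +20.7 kcal/mol in eight cases of ten, with a median of +19.0 kcal/mol; this step, one of those counted, lies over that span. As to a further step of the class, the reaction energy at B3LYP-D3(BJ)/def2-TZVP is estimated as the one at B3LYP-D3(BJ)/def2-SVP plus 19.0 kcal/mol, give or take 1.7 kcal/mol, as far as that span reaches from the median; the margin tells how well the one level can stand in for the other in this class, not how accurate either is. Worked on this step, -65.4 kcal/mol plus 19.0 kcal/mol makes -46.4 kcal/mol; the calculation at B3LYP-D3(BJ)/def2-TZVP has -43.6 kcal/mol; the difference, 2.8 kcal/mol, is outside the margin.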